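In `[BH3-:4][NH3+:8].C[C:1](C)=[N:6]c1ccncc1>>[BH2:4][NH2:8].C[CH:1](C)[NH:6]c1ccncc1`, H8-N6 and H4-C1 have to form, while H8-N8 and B4-H4 have to break. As drawn, from left to right, this step is a transfer of two hydrogens from an amine borane to an imine. Partner A is `[BH3-:4][NH3+:8]`, which bears N8, B4, H4 and H8, and partner B is `C[C:1](C)=[N:6]c1ccncc1`, which bears C1 and N6. In partner A, H4 sits on boron and H8 sits on nitrogen. In partner B, C1 carries two methyl groups and N6 carries the pyridine ring. H8 has to land on N6 and H4 on C1, and C1-N6 drops to a single bond.

So two hydrogens have to cross between the same two molecules. How long are the four bonds at the saddle point? The optimised structure has H8-N6 at 1.36 Å and H4-C1 at 1.51 Å and H8-N8 at 1.23 Å and B4-H4 at 1.34 Å at the transition state. It also has a single imaginary frequency of 1238i cm-1. Which bonds carry the motion across the saddle? Of the stretching of the four forming and breaking bonds in the imaginary mode, H8-N6 makes up 45%, and of the stretching of the four forming and breaking bonds in the imaginary mode, H8-N8 makes up 40%.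

How far has the change gone at that point? By bond order is meant the Wiberg bond order in the IAO basis, by charge the IAO charge, at B3LYP-D3(BJ)/def2-SVP. The four forming and breaking bonds have made 37% of their change in bond order on average at the transition state, and the saddle point is early. Does one hydrogen cross while the other stays at home? Along the path the bonds change in one stage, and along the path H8-N6 and H4-C1 change together. Of the two new bonds, which is the stronger at the saddle point? In the calculation, the bond order of H4-C1 at the transition state, 0.33, is smaller than that of H8-N6, 0.39.

How does charge sit on the atom giving up H4 and the atom taking up H8? Boron starts with a charge of -0.35 e on B4 at the reactant end of the path, and then has a charge of -0.21 e on B4 at the transition state. N6 starts with a charge of -0.28 e on N6 at the reactant end of the path, and then has a charge of -0.35 e on N6 at the transition state.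

Now to the energies: energies are given in free energy (harmonic, 1 M) at ωB97M-V/def2-TZVP//B3LYP-D3(BJ)/def2-SVP in the gas phase, unless something else is named, and a barrier is counted from the complex of the two partners. What does it cost to bend each partner into shape? The electronic distortion energy of partner A at B3LYP-D3(BJ)/def2-SVP in the gas phase, 26.4 kcal/mol, is larger than that of partner B, 12.2 kcal/mol. Once bent, the two partners meet with an electronic interaction energy of -32.6 kcal/mol between the two distorted partners at the transition state at B3LYP-D3(BJ)/def2-SVP in the gas phase.

How high is the climb from the complex? The computed answer is a barrier of 26.2 kcal/mol in free energy (harmonic, 1 M) above the complex of the two partners at ωB97M-V/def2-TZVP//B3LYP-D3(BJ)/def2-SVP in the gas phase. And where does the step end? It closes with a -22.6 kcal/mol reaction energy in free energy (harmonic, 1 M) between the minima at the two ends of the path at ωB97M-V/def2-TZVP//B3LYP-D3(BJ)/def2-SVP in the gas phase.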